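Let's start from the drawing, with the two partners on the board. Here is the first, `[N-:9]=[N+:5]=[N-:6]`: a chain of three nitrogens, N9, N5 and N6, with N5 in the middle, a positive formal charge on N5 and a negative one on each end. Here is the second, `C[N+:1](C)(C)[CH2:3]c1ccc(F)cc1`. Look at C3, a methylene carbon with two hydrogens. On one side it carries a benzene ring, and you see a fluorine on that ring at the position opposite the methylene group. On the other side it carries N1, which bears three methyl groups and a positive formal charge.

Now the whole change as drawn: `[N-:9]=[N+:5]=[N-:6].C[N+:1](C)(C)[CH2:3]c1ccc(F)cc1>>Fc1ccc([CH2:3][N:9]=[N+:5]=[N-:6])cc1.C[N:1](C)C`. The step drawn here, read from left to right, is a bimolecular nucleophilic substitution at an onium salt by an anion. What can you read off it? N9-C3 forms and C3-N1 breaks. C3 keeps its ring and its two hydrogens. N1 departs with its three methyl groups as the neutral amine `CN(C)C`, and N9 stays bonded to N5 in `[N-]=[N+]=NCc1ccc(F)cc1`. So you have two bonds at one carbon to follow.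

Before you walk the path, a word on the energies: what follows is electronic energy at B3LYP-D3(BJ)/ma-def2-SVP (with p functions on hydrogen) in a conductor-like polarizable continuum model of acetonitrile, with each barrier counted from the complex of the two partners, wherever nothing else is named; the geometries were optimised in that medium too. And for the bonds, the bond orders are of Wiberg's kind, in the IAO basis and the charges are IAO charges. The path runs in one stage.

Now put your finger on C3 and its two bonds, N9-C3 and C3-N1. 49% of the way along the stretch of the path in which the bonds change, the electronic energy at B3LYP-D3(BJ)/ma-def2-SVP (with p functions on hydrogen) in a conductor-like polarizable continuum model of acetonitrile lies 26.0 kcal/mol above the complex of the two partners; N9-C3 measures 2.20 Å (bond order 0.26), C3-N1 measures 2.20 Å (0.35).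

Where does the transition state lie? The transition state is reached at 56% of the stretch of the path in which the bonds change. Is that early or late? Early or late is judged here by the bond orders: on average the two forming and breaking bonds have come 54% of their way at the transition state (early under 40%, late over 60%), which makes it central; the place on the way, in per cent of the stretch, is a second measure. How high is that saddle point? The calculation finds a 26.4 kcal/mol barrier above the complex of the two partners, in electronic energy at B3LYP-D3(BJ)/ma-def2-SVP (with p functions on hydrogen) in a conductor-like polarizable continuum model of acetonitrile. Beside it stands a 31.7 kcal/mol barrier above the complex of the two partners, in electronic energy at ωB97M-V/def2-TZVP//B3LYP-D3(BJ)/ma-def2-SVP (with p functions on hydrogen) in a conductor-like polarizable continuum model of acetonitrile.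

Which of the two bonds has come further at that saddle point? At the transition state, C3-N1 is further along than N9-C3. And do the two bonds change together or one after the other? Along the path C3-N1 changes before N9-C3. At which point of the stretch does each one reach halfway? C3-N1 has made half of its change by 39% of the stretch of the path in which the bonds change, and N9-C3 has made half of its change by 67% of that stretch.

Then look again at N9-C3 and C3-N1. 97% of the way along the stretch of the path in which the bonds change, the electronic energy at B3LYP-D3(BJ)/ma-def2-SVP (with p functions on hydrogen) in a conductor-like polarizable continuum model of acetonitrile lies 13.6 kcal/mol above the complex of the two partners; N9-C3 measures 1.60 Å (bond order 0.83), C3-N1 measures 2.67 Å (0.03). The path goes on beyond the point at 97% of that stretch: the energy there is still 5.6 kcal/mol above the minimum at the product end of the path. The calculation gives an 8.0 kcal/mol reaction energy between the minima at the two ends of the path, in electronic energy at B3LYP-D3(BJ)/ma-def2-SVP (with p functions on hydrogen) in a conductor-like polarizable continuum model of acetonitrile.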